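In `CN1[CH2:6][CH:5]=[C:3](c2cccnc2)[CH2:8]1>>Cn1[cH:6][cH:5][c:3](-c2cccnc2)[cH:8]1.[H][H]`, the five-membered ring of the reactant carries a methyl group on its nitrogen and a pyridine ring on C3. As drawn, from left to right, this step is a loss of dihydrogen from a five-membered ring (a 1,4-elimination across the ring).

The reactant `CN1[CH2:6][CH:5]=[C:3](c2cccnc2)[CH2:8]1` is a dihydropyrrole, and its ring holds the nitrogen and four carbons in the sequence nitrogen, C6, C5, C3, C8. C6 and C8 are the two ring carbons bonded to the nitrogen. Each of them is a methylene carbon with two hydrogens, and of these H6 on C6 and H8 on C8 are the ones that leave. The route through the ring from C6 to C8 that avoids the nitrogen passes over C5 and C3, and these two carbons share the one carbon-carbon double bond of the ring. C5 bears one hydrogen. C3 bears none, and its substituent is the pyridine ring, bonded through a carbon that is two bonds from the pyridine nitrogen. The two methylene carbons therefore differ in their neighbours: C8 stands next to the substituted C3, and C6 stands next to C5.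

Two bonds to hydrogen break, H6-C6 and C8-H8, and one bond forms, H6-H8, between the two hydrogens that leave. Within the ring, C6-C5 rises to a double bond, C3-C8 rises to a double bond, and C5-C3 drops to a single bond. The nitrogen is bonded to C6 and C8 on both sides of the arrow, and no bond to it is among those that change. The products are dihydrogen, `[H][H]`, and the pyrrole `Cn1[cH:6][cH:5][c:3](-c2cccnc2)[cH:8]1`, whose ring has its new double bonds at C6-C5 and C3-C8; C6, C5 and C8 each bear one hydrogen, and C3 bears the pyridine ring.

B3LYP-D3(BJ)/def2-SVP, gas phase, for energies, geometries and harmonic frequencies alike; in this class one molecule passes through the saddle point, and both barriers count from the reactant at its lowest located minimum. Vibrations keep half a quantum each even at absolute zero: the zero-point energy; its change on the way to the saddle point goes into the barrier. A correction of -4.6 kcal/mol leads from 45.8 kcal/mol in electronic energy to 41.2 kcal/mol with zero-point energy. 159 reactions counted for the class: a median correction of -4.6 kcal/mol, four in five between -5.1 kcal/mol and -4.5 kcal/mol. A margin of 0.5 kcal/mol around the electronic barrier less 4.6 kcal/mol took in at least four in five of these reactions: keep it for a further reaction. Here: 45.8 kcal/mol less 4.6 kcal/mol leaves 41.2 kcal/mol, against 41.2 kcal/mol computed: 0.0 kcal/mol apart, inside the margin.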